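How close does a forecast made from the structures alone come to the calculation for this step: `C1CC1[N+:4](=[CH2:5])[O-:6].C[C:9](C)=[CH:7][N+](=O)[O-]>>C[C:9]1(C)[O:6][N:4](C2CC2)[CH2:5][C@@H:7]1[N+](=O)[O-]`?

The forecaster mistook the methylene carbon C5 for the nucleophilic end of the dipole, which in a nitrone is the oxygen. Before we follow that thought any further, let us name what is on the page. As drawn, from left to right, this step is a 1,3-dipolar cycloaddition of a nitrone to an alkene. Partner A is `[CH2:5]=[N+:4]([O-:6])C1CC1`, which bears N4, C5 and O6, and partner B is `C[C:9](C)=[CH:7][N+](=O)[O-]`, which bears C7 and C9.

Now read the drawing with me, slowly, since the labels carry everything that comes after. In partner A, N4 stands between C5 and O6 and bears the cyclopropyl ring. N4 has a formal positive charge and O6 a formal negative charge. In partner B, a double bond joins C7 and C9. C7 bears the nitro group and one hydrogen, and C9 bears two methyl groups. Two bonds form, C5-C7 and O6-C9. The new ring has five atoms: C5, C7, C9, O6 and N4. C5-N4 drops to a single bond, and C7-C9 drops to a single bond as well. The cyclopropyl ring and the nitro group stay where they are drawn, and the product is `CC1(C)ON(C2CC2)C[C@@H]1[N+](=O)[O-]`. The drawing gives us connections and charges, but it gives us no distances and no energies. Those are what the forecaster had to reason toward.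

From there the forecaster mistook C7 for the electron-poor end of the alkene, which is really C9, the carbon β to the nitro group. It thought that C5 would attack C7 and that O6 would close onto C9. The forecaster expected C5-C7 to be well advanced at the transition state, and it expected O6-C9 to stay long and only partly formed. The two methyl groups on C9 should hold that carbon-oxygen bond back, and, by the same mistake about the alkene, the forecaster took C9 for the less electrophilic end, though it is the more electrophilic one. For the barrier, the forecaster expected those methyl groups to push the free energy up, while the nitro group should keep it in check. The forecaster judged that the transition state would be central.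

Keep those guesses in mind while we open the calculation, and let us take one question at a time. How long are the two forming bonds at the saddle point? Begin with the bond to the methylene carbon, where the optimised structure has C5-C7 at 2.24 Å at the transition state. The forecast of 2.10 Å for C5-C7 is 0.14 Å shorter than the calculated value and counts as a hit. For comparison, the finished ring has C5-C7 at 1.53 Å at the product end of the path. Now the carbon-oxygen bond, where the saddle point has O6-C9 at 1.97 Å at the transition state. On that distance, the forecast of 2.50 Å for O6-C9 is 0.53 Å longer than the calculated value. In the finished ring the same bond stands at O6-C9 at 1.45 Å at the product end of the path.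

Next, how high is the pass between the two ends of the path? Here the level is ωB97M-V/def2-TZVP//B3LYP-D3(BJ)/def2-SVP in the gas phase, energies are told in free energy (low modes after Grimme, 1 atm) and a barrier is measured from the complex of the two partners, save where something else is named. This step's numbers are for its exo transition state, which lies above the endo one. For this step the calculation yields a barrier that comes to 17.2 kcal/mol above the complex of the two partners, in free energy (low modes after Grimme, 1 atm) at ωB97M-V/def2-TZVP//B3LYP-D3(BJ)/def2-SVP in the gas phase. The blind forecast of 17.5 kcal/mol for the barrier in free energy (low modes after Grimme, 1 atm) above the complex of the two partners at ωB97M-V/def2-TZVP//B3LYP-D3(BJ)/def2-SVP in the gas phase lies 0.3 kcal/mol over the calculated value and counts as a hit. For the whole step, the calculation arrives at a reaction energy that comes to -21.7 kcal/mol between the minima at the two ends of the path, in free energy (low modes after Grimme, 1 atm) at ωB97M-V/def2-TZVP//B3LYP-D3(BJ)/def2-SVP in the gas phase.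

What can the frontier orbitals tell us about the two partners? Partner A has the HOMO of partner A at -6.1 eV at B3LYP-D3(BJ)/def2-SVP and the LUMO of partner A at -0.8 eV at B3LYP-D3(BJ)/def2-SVP. Partner B has the HOMO of partner B at -7.7 eV at B3LYP-D3(BJ)/def2-SVP and the LUMO of partner B at -2.3 eV at B3LYP-D3(BJ)/def2-SVP. The gap from the HOMO of partner B to the LUMO of partner A at B3LYP-D3(BJ)/def2-SVP, 7.0 eV, is larger than the gap from the HOMO of partner A to the LUMO of partner B at B3LYP-D3(BJ)/def2-SVP, 3.8 eV.

Let us go on to the electrons at the reacting atoms, reading each atom beside itself in the reactants. The charges are IAO charges and the bond orders are of Wiberg's kind, in the IAO basis, at B3LYP-D3(BJ)/def2-SVP. The methylene end has C5 with a charge of -0.25 e at the reactant end of the path, then C5 with a charge of -0.17 e at the transition state. The oxygen end has O6 with a charge of -0.52 e at the reactant end of the path, then O6 with a charge of -0.42 e at the transition state. In partner B, the carbon with the nitro group has C7 with a charge of -0.16 e at the reactant end of the path, then C7 with a charge of -0.18 e at the transition state. The carbon with the two methyl groups has C9 with a charge of 0.12 e at the reactant end of the path, then C9 with a charge of 0.14 e at the transition state.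

One question remains: how far have the bonds travelled at the saddle point? The new bonds appear as C5-C7 with a bond order of 0.34 and O6-C9 with a bond order of 0.41. The bonds of the drawn partners appear as C5-N4 with a bond order of 1.42, C7-C9 with a bond order of 1.34 and N4-O6 with a bond order of 1.17. In terms of progress, C5-C7 has made 35% of its change in bond order, and O6-C9 has made 45% of its change in bond order. The two forming bonds have made 40% of their change in bond order on average. Along the path the bonds change in one stage, with a synchronicity of 0.88 at the transition state. On the look of the transition state, the blind forecast that the transition state would be central does not hold: the transition state is early.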